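`NC[CH:7]=[O:5].C[CH:9]([CH3:1])[CH3:8]`

Which bonds change in this step, and what does its barrier come to?

Begin with the ring of six reacting atoms at the saddle point, C1, C7, O5, H8, C8 and C9, in this reaction: `NC[CH:7]=[O:5].C[CH:9]([CH3:1])[CH3:8]>>C[CH:9]=[CH2:8].NC[CH:7]([OH:5])[CH3:1]`. In this step a carbon-carbon bond forms, a hydrogen-oxygen bond forms, a carbon-carbon bond breaks, a carbon-hydrogen bond breaks, a carbon-carbon single bond becomes a double bond and a carbon-oxygen double bond becomes a single bond; the steps of its class, steps that start from two molecules, taken from a public data set and computed anew, all share this pattern of bonds between the same elements. In the steps of one class the same bonds change and the same ones share an atom; the members have at most 10 non-hydrogen atoms.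

One molecule is aminoacetaldehyde, `NC[CH:7]=[O:5]`: C7 is its aldehyde carbon, double-bonded to O5, and it bears one hydrogen and a methylene carbon that carries the amino group. The other is isobutane, `C[CH:9]([CH3:1])[CH3:8]`: its central carbon C9 bears one hydrogen and three methyl groups, two of which react, the methyl carbon C1 and the methyl carbon C8, and H8 is one of the hydrogens on C8. In isobutane, C9-C1 breaks, C8-H8 breaks and C9-C8 rises to a double bond. In the aldehyde, C1-C7 forms, H8-O5 forms and C7-O5 drops to a single bond. The products are propene, `[CH2:8]=[CH:9]C`, whose new double bond joins the methylene end C8 to C9, which bears its hydrogen and the remaining methyl group, and an amino alcohol, `[CH3:1][CH:7]([OH:5])CN`, whose C7 now bears the methyl group of C1, the new hydroxyl group of O5 and the former H8, its hydrogen and the aminomethyl group.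

B3LYP-D3(BJ)/def2-SVP for energies, geometries and harmonic frequencies alike, ideal gases at 298.15 K and 1 atm each; in this class two molecules meet at the saddle point, and barriers count from the separated molecules. A free energy of activation holds more than the electronic barrier: the changes in zero-point energy and thermal enthalpy, and the entropy change times minus the temperature. A correction of +9.2 kcal/mol leads from this step's barrier of 90.1 kcal/mol in electronic energy to 99.3 kcal/mol in free energy. Two molecules become one unit at the saddle point, so free motion turns into vibration: the entropy term alone comes to +11.8 kcal/mol. 48 of this class's steps give a median correction of +10.3 kcal/mol; their middle four fifths span +8.5 kcal/mol to +12.5 kcal/mol; the step told here lies inside that range. With only the electronic barrier of a further step in hand: add 10.3 kcal/mol, keep 2.2 kcal/mol as margin; at least four of five counted steps lay inside. Tried on this step: 90.1 kcal/mol and 10.3 kcal/mol add up to 100.4 kcal/mol; the calculation gives 99.3 kcal/mol: 1.1 kcal/mol off, inside the margin. B3LYP-D3(BJ)/def2-SVP puts this step's electronic barrier too low: on the same geometries ωB97M-V/def2-TZVP gives 98.2 kcal/mol.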